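`CC1=[CH:7][C@@H:2]2[N:9]=[N:11][C@@:10]1(C)[N:1]=[N:3]2>>Cc1[c:10](C)[n:11][n:9][cH:2][cH:7]1.[N:3]#[N:1]`

`C[Si](C)(C)[C:4]1=[CH:7][C@H:2]2[N:9]=[N:11][C@:10]1(C)[N:1]=[N:3]2>>C[Si](C)(C)[c:4]1[c:10](C)[n:11][n:9][cH:2][cH:7]1.[N:3]#[N:1]`

The pair shown is made of two reactions of a single class: from left to right as drawn, a retro-Diels-Alder loss of dinitrogen from the bicyclic adduct of an azine and an alkyne each time.

A single group separates the two reactions: the methyl member carries a methyl group where the trimethylsilyl member carries a trimethylsilyl group, on the alkene carbon bonded to C7 and C10, which is labelled C4 in the trimethylsilyl member. On the left-hand side of each reaction stands one bicyclic molecule whose bridgehead atoms C2 and C10 are joined by three bridges of two atoms: this substituted carbon with C7, N9 with N11, and N1 with N3. On the right-hand side stand two molecules: dinitrogen, made of N1 and N3, and a six-membered ring of C10, N11, N9, C2, C7 and the substituted carbon. C10-N1 and N3-C2 break. N1-N3, a double bond on the left, is a triple bond on the right. C10-N11, C2-N9 and C2-C7, single bonds on the left, and N9-N11, a double bond there, are aromatic ring bonds on the right. The changed group stands on the same carbon on each side: next to C10, whose bond to N1 breaks, and with C7 between it and C2, whose bond to N3 breaks.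

Neither kind of energy has structures of its own: structures and harmonic frequencies are those of B3LYP-D3(BJ)/def2-SVP; the reaction energies compared come from the single level B3LYP-D3(BJ)/def2-SVP, for the gas phase; a difference of 1.0 kcal/mol or less is too close to call; above that, the lower reaction energy is the more negative or less positive one; both reaction energies are defined alike: the difference between the separate, relaxed molecules of the two sides, with the left-hand side subtracted; in the zero-point-corrected energy each molecule's electronic energy is raised by the zero-point energy of its harmonic vibrations. The methyl member's reaction energy in electronic energy amounts to -59.7 kcal/mol, the trimethylsilyl member's to -56.0 kcal/mol: the methyl member is lower in reaction energy by 3.7 kcal/mol. For the reaction energy in the zero-point-corrected energy the calculation returns -62.1 kcal/mol for the methyl member and -58.3 kcal/mol for the trimethylsilyl member; the difference comes to 3.8 kcal/mol, and the lower value belongs to the methyl member. The difference, the trimethylsilyl member's reaction energy less the methyl member's, is itself a reaction energy: that of a formal exchange, the trimethylsilyl member's reaction run forwards and the methyl member's run backwards. As the kind of energy changes, the methyl member's reaction energy shifts by -2.4 kcal/mol, the trimethylsilyl member's by -2.3 kcal/mol; with its sign, the difference is +3.7 kcal/mol before and +3.8 kcal/mol after the change, 0.1 kcal/mol apart. For 48 pairs from 35 reactions of the class, one reaction energy shifts by 2.4 kcal/mol and a pair's difference by 0.1 kcal/mol (median sizes); in eight pairs out of ten the difference changes by 0.2 kcal/mol at most; of 26 pairs with a lower member in electronic energy, that member is still the lower in the zero-point-corrected energy in 25, the other one in none, and the call is too close in 1; that count includes this pair. Looking ahead to the next pair of this class, no correction is applied: the difference in electronic energy is taken over in the zero-point-corrected energy, and eight times out of ten that misses by 0.2 kcal/mol or less; the ranking is kept in 25 of 26 ranked pairs; the 0.1 kcal/mol of a difference compares with 2.4 kcal/mol for a reaction energy on its own: at least double; the 0.2 kcal/mol reflects how the differences scatter, not how accurate the harmonic treatment is. For this pair the rule is off by 0.1 kcal/mol, a miss within the 0.2 kcal/mol that covers eight pairs in ten; the ranking is the same both times: the methyl member lies lower in electronic energy and in the zero-point-corrected energy.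

How often such an estimate holds was counted on some computed cases of the class; for further cases it may hold less often.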